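We have two drawings on the board this morning: `CC(N[CH:9](C)O)[CH:8]=[O:6]>>CC1N[C:9](C)(O)[CH:8]1[OH:6]` and, beside it, `C[O:1][CH2:11][C@@:5](C)(N)[CH2:12]N>>C[O:1][C@@:5](C)(N)[CH2:11][CH2:12]N`. With the closure of an aldehyde to a four-membered ring as the first reaction, and the swap of a methoxy group and an aminomethyl group between two neighbouring carbons as the second reaction, which of the two barriers stands the higher in electronic energy, and where do the two stand against each other in free energy?

Let us begin with the first reaction and read along its chain. Its reactant is `CC(N[CH:9](C)O)[CH:8]=[O:6]`. The nitrogen stands in the middle of the chain, with a carbon on each side and one hydrogen of its own. On one side is C9, which bears a methyl group, a hydroxyl group and the hydrogen H9. On the other side is an unlabelled carbon with a methyl group and the aldehyde group, whose carbon is C8 and whose oxygen is O6. Walking from C9 to C8, we pass the nitrogen and the unlabelled carbon: two atoms lie between them.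

Now we mark what changes. C9-H9 breaks and O6-H9 forms, so H9 moves from carbon to oxygen. C9-C8 forms, and C8-O6 drops to a single bond. At the transition state the reacting atoms C9, C8, O6 and H9 form a ring of four atoms. The product is `CC1N[C:9](C)(O)[CH:8]1[OH:6]`. Its ring has four atoms: the nitrogen, C9, C8 and the unlabelled carbon. C9 now bears its methyl group, its hydroxyl group, the nitrogen and C8, with a hydrogen no longer among them. C8 bears one hydrogen and a new hydroxyl group made of O6 and the former H9. The aldehyde group is gone, and two hydroxyl groups stand on neighbouring ring carbons. The two methyl groups and the nitrogen are carried through unchanged.

We turn to the second reaction, which has a ring on neither side. Its reactant is `C[O:1][CH2:11][C@@:5](C)(N)[CH2:12]N`. C5 carries four different groups: a methyl group, an amino group, the methylene C11 and the methylene C12. C11 carries O1, the oxygen of a methoxy group, and C12 carries a second amino group. Here C11-O1 breaks and C5-C12 breaks, while C5-O1 forms and C11-C12 forms. O1 thus passes from C11 to C5, and C12 passes from C5 to C11, while C5 and C11 stay bonded to each other. At the transition state the reacting atoms O1, C5, C11 and C12 form a ring of four atoms. The product is `C[O:1][C@@:5](C)(N)[CH2:11][CH2:12]N`. C5 now bears the methoxy group, the methyl group, the amino group and C11. Its two methylene arms have become one arm of two carbons that ends in the amino group. Both structures draw C5 as a stereocentre.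

Side by side, the two reactants each hold five carbons and eight heavy atoms. The first reaction's reactant has two oxygens and one nitrogen, the second reaction's one oxygen and two nitrogens. Two new bonds form in each reaction, and any bond to nitrogen stays as drawn in both. The first reaction ends with a ring that it did not have at the start, and it gives up an aldehyde group; the second reaction rearranges an open chain into another open chain. Two of the changing bonds of the first reaction end at a hydrogen. All four changing bonds of the second reaction join carbon to carbon or carbon to oxygen. Reading the named atoms of both drawings, we note that in the first reaction a hydrogen is among the atoms whose bonds form or break, in the second reaction none is; both start from one molecule and end as one; the two are paired because their electronic barriers lie within 5.0 kcal/mol, their heavy atoms within three, they share no molecule and are not of one class.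

The level is ωB97M-V/def2-TZVP on geometries from B3LYP-D3(BJ)/def2-SVP in the gas phase throughout; each barrier is counted from the minimum at the reactant end of the path. Zero-point and thermal terms come from a frequency calculation at B3LYP-D3(BJ)/def2-SVP, at 298.15 K.

For the first reaction, in kcal/mol: 85.1 in electronic energy, 81.7 with zero-point energy, 81.3 as an enthalpy, 82.7 as a free energy (harmonic, 1 atm), 82.3 as a free energy (low modes after Grimme, 1 M).

The barrier of the second reaction, kind by kind, in kcal/mol: 88.6 (electronic energy), 83.5 (with zero-point energy), 84.4 (enthalpy), 82.1 (free energy, harmonic, 1 atm), 82.6 (free energy, low modes after Grimme, 1 M).

Moving the standard state from 1 atm to 1 M leaves both free-energy barriers as they are: in each reaction one species goes in and one saddle point comes out. The low modes' treatment after Grimme moves the first reaction's barrier by -0.4 and the second's by +0.5 kcal/mol in the last step, apart from the standard state.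

In electronic energy the second reaction's barrier is the higher by 3.5 kcal/mol; in free energy (low modes after Grimme, 1 M) the two lie within 1.0 kcal/mol of each other: the gap has closed to within that mark. Step by step, the first reaction's barrier less the second's changes by +1.7 with zero-point energy, by -1.3 on the way to enthalpy, by +3.7 on the way to free energy and by -0.9 kcal/mol in the last step: together +3.2 kcal/mol, from -3.5 kcal/mol in electronic energy to -0.3 kcal/mol in free energy (low modes after Grimme, 1 M); a plus raises the first reaction's barrier against the second's. No other step moves the gap as far as the step to free energy does; in 26 of every 100 pairs of this kind (a hydrogen at the changing bonds in one reaction alone; both from one molecule to one) chosen as this one is, computed alike, in which one step leads at all, the same step leads; what the step to free energy gives, the step to enthalpy takes back in part. Going from enthalpy to free energy (harmonic, 1 atm) moves the first reaction's barrier by +1.4 and the second reaction's by -2.3 kcal/mol: the first reaction's step is the higher by 3.7 kcal/mol. The first reaction's step from enthalpy to free energy (harmonic, 1 atm), +1.4 kcal/mol, by its parts: 0.0 from translation, +0.1 from rotation, +1.3 kcal/mol from vibrations. The second reaction: translation 0.0, rotation -0.1, vibrations -2.2 kcal/mol: together the step of -2.3 kcal/mol from enthalpy to free energy (harmonic, 1 atm). Of the two parts of this step, only in the vibrations do the two reactions differ by more than 0.5 kcal/mol: by 3.5 kcal/mol; not in the motion of whole molecules (translation and rotation); the larger of the two differences comes from the vibrations in 99 of 100 pairs of this kind in which this step leads. In 79 of 100 pairs of this kind the zero-point step is the lower where a hydrogen is among the atoms whose bonds form or break; in this pair it is the other way round; here every pair of the kind is counted, whichever step leads, and only the two zero-point steps are compared.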